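What sits on the reacting atoms? `COC[n:6]1[n:1][n:5][c:9](C(F)(F)F)[n:2]1` carries a methoxymethyl group on N6 and a trifluoromethyl group on C9, and N2 stands between those two atoms. The ring as drawn has five members, four of them nitrogen. Written out, the whole change is `COC[n:6]1[n:1][n:5][c:9](C(F)(F)F)[n:2]1>>COC[N-:6][N+:2]#[C:9]C(F)(F)F.[N:1]#[N:5]`. As drawn, from left to right, this step is a loss of dinitrogen from a 2,5-disubstituted tetrazole to a nitrile imine. Two ring bonds break, C9-N5 and N6-N1. N1 and N5 leave as `N#N`, while N2 stays attached to both N6 and C9 in `COC[N-][N+]#CC(F)(F)F`.

A sceptic asks what has to be known before anyone quotes a barrier for this. How high is the saddle point above the ring? Which kind of energy is that height given in? Does the figure move with the kind of energy, and in which direction? And where does the path end?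

The convention has to be fixed before any figure: the level is ωB97M-V/def2-TZVP//B3LYP-D3(BJ)/def2-SVP in the gas phase and the energies are given in electronic energy, unless something else is named; a barrier is counted from the minimum at the reactant end of the path. On that footing the calculation finds a 50.9 kcal/mol barrier in electronic energy above the minimum at the reactant end of the path at ωB97M-V/def2-TZVP//B3LYP-D3(BJ)/def2-SVP in the gas phase. What is still missing from that figure? The next term to ask for is the zero-point energy, and with it the saddle point has a 47.2 kcal/mol barrier in electronic energy with zero-point energy above the minimum at the reactant end of the path at ωB97M-V/def2-TZVP//B3LYP-D3(BJ)/def2-SVP in the gas phase. How large is that correction by itself? Going from electronic energy to electronic energy with zero-point energy at B3LYP-D3(BJ)/def2-SVP in the gas phase lowers the barrier, counted from the minimum at the reactant end of the path, by 3.7 kcal/mol. Enthalpy is the next kind to check, and there the saddle point stands at a 47.9 kcal/mol barrier in enthalpy above the minimum at the reactant end of the path at ωB97M-V/def2-TZVP//B3LYP-D3(BJ)/def2-SVP in the gas phase. Its correction can be stated as well: going from electronic energy to enthalpy at B3LYP-D3(BJ)/def2-SVP in the gas phase lowers the barrier, counted from the minimum at the reactant end of the path, by 3.0 kcal/mol.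

The next figure asks for further decisions, each of which has to be named before it means anything. Which treatment of the vibrations, and which standard state? With harmonic modes, the step has a 46.5 kcal/mol barrier in free energy (harmonic, 1 atm) above the minimum at the reactant end of the path at ωB97M-V/def2-TZVP//B3LYP-D3(BJ)/def2-SVP in the gas phase. With the low modes after Grimme, the same saddle point shows a 46.6 kcal/mol barrier in free energy (low modes after Grimme, 1 atm) above the minimum at the reactant end of the path at ωB97M-V/def2-TZVP//B3LYP-D3(BJ)/def2-SVP in the gas phase. Going from electronic energy to free energy (low modes after Grimme, 1 atm) at B3LYP-D3(BJ)/def2-SVP in the gas phase lowers the barrier, counted from the minimum at the reactant end of the path, by 4.3 kcal/mol. The standard state of a free energy for dissolved species is the agreed reference concentration at which each species is counted. Does the figure stay put under that choice? The harmonic treatment gives a 46.5 kcal/mol barrier in free energy (harmonic, 1 M) above the minimum at the reactant end of the path at ωB97M-V/def2-TZVP//B3LYP-D3(BJ)/def2-SVP in the gas phase. The treatment after Grimme gives a 46.6 kcal/mol barrier in free energy (low modes after Grimme, 1 M) above the minimum at the reactant end of the path at ωB97M-V/def2-TZVP//B3LYP-D3(BJ)/def2-SVP in the gas phase.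

One question remains: where does the path lead? The geometry level shows a 22.2 kcal/mol reaction energy in electronic energy between the minima at the two ends of the path at B3LYP-D3(BJ)/def2-SVP in the gas phase. The step has a 23.6 kcal/mol reaction energy in electronic energy between the minima at the two ends of the path at ωB97M-V/def2-TZVP//B3LYP-D3(BJ)/def2-SVP in the gas phase.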